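On the left stands `FC(F)[C:9]#[N+:3][S-:2]`, which carries a difluoromethyl group on C9; C9 is triply bonded to N3, which bears a formal positive charge, and N3 is bonded to S2, which bears a formal negative charge. Its partner `CC[C:7]#[C:4]C(=O)OC` has an ethyl group on C7 and a methyl ester group on C4, the two carbons of the triple bond. The whole step is drawn as `FC(F)[C:9]#[N+:3][S-:2].CC[C:7]#[C:4]C(=O)OC>>CC[c:7]1[c:9](C(F)F)[n:3][s:2][c:4]1C(=O)OC`. As drawn, from left to right, this step is a 1,3-dipolar cycloaddition of a nitrile sulfide to an alkyne.

Two bonds form, C9-C7 and S2-C4. They close a five-membered ring of C7, C9, N3, S2 and C4 in the product, with the ethyl group on C7, the difluoromethyl group on C9 and the ester group on C4.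

The saddle point of this step and the minima on both sides were optimised at B3LYP-D3(BJ)/def2-SVP, and every other level is a single point on those geometries. How high is the barrier at the geometry's own level? What do the other levels give for this same saddle point, and what shift separates each of them from the geometry's own level?

For what comes now, the level is B3LYP-D3(BJ)/def2-SVP in the gas phase and the energies are given in electronic energy, unless something else is named; a barrier is counted from the separated molecules. On that basis the step has a 2.4 kcal/mol barrier in electronic energy above the separated molecules at B3LYP-D3(BJ)/def2-SVP in the gas phase. The first single point changes the basis set alone and gives the step a 6.3 kcal/mol barrier in electronic energy above the separated molecules at B3LYP-D3(BJ)/def2-TZVP//B3LYP-D3(BJ)/def2-SVP in the gas phase. Next, with that basis set kept, another functional enters, and the step has an 8.7 kcal/mol barrier in electronic energy above the separated molecules at M06-2X/def2-TZVP//B3LYP-D3(BJ)/def2-SVP in the gas phase. The last level differs in both functional and basis set, and there the step shows a 9.2 kcal/mol barrier in electronic energy above the separated molecules at ωB97X-D/6-311+G(d,p)//B3LYP-D3(BJ)/def2-SVP in the gas phase.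

The two sides of the drawn equation can also be set against each other. The calculation arrives at a reaction energy in electronic energy between the separate, relaxed molecules of the two sides at B3LYP-D3(BJ)/def2-SVP in the gas phase that comes to -93.7 kcal/mol. The single point with the new basis set brings a reaction energy in electronic energy between the separate, relaxed molecules of the two sides at B3LYP-D3(BJ)/def2-TZVP//B3LYP-D3(BJ)/def2-SVP in the gas phase that comes to -88.7 kcal/mol. Next stands a reaction energy in electronic energy between the separate, relaxed molecules of the two sides at M06-2X/def2-TZVP//B3LYP-D3(BJ)/def2-SVP in the gas phase that comes to -92.7 kcal/mol. The last level gives a reaction energy in electronic energy between the separate, relaxed molecules of the two sides at ωB97X-D/6-311+G(d,p)//B3LYP-D3(BJ)/def2-SVP in the gas phase that comes to -94.8 kcal/mol.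

What remains is the shift of each barrier against the geometry's own level, taken in the same order. Going from B3LYP-D3(BJ)/def2-SVP to B3LYP-D3(BJ)/def2-TZVP//B3LYP-D3(BJ)/def2-SVP, in electronic energy in the gas phase, raises the barrier, counted from the separated molecules, by 3.8 kcal/mol. Then, going from B3LYP-D3(BJ)/def2-SVP to M06-2X/def2-TZVP//B3LYP-D3(BJ)/def2-SVP, in electronic energy in the gas phase, raises the barrier, counted from the separated molecules, by 6.3 kcal/mol. Finally, going from B3LYP-D3(BJ)/def2-SVP to ωB97X-D/6-311+G(d,p)//B3LYP-D3(BJ)/def2-SVP, in electronic energy in the gas phase, raises the barrier, counted from the separated molecules, by 6.8 kcal/mol.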